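`N#Cc1cccc(/[C:8](=[CH:7]/[CH:2]=[CH2:4])[CH:1]=[CH2:6])c1>>N#Cc1cccc([C:8]2=[CH:1][CH2:6][CH2:4][CH:2]=[CH:7]2)c1`

`CC(=O)N/[C:8](=[CH:7]/[CH:2]=[CH2:4])[CH:1]=[CH2:6]>>CC(=O)N[C:8]1=[CH:1][CH2:6][CH2:4][CH:2]=[CH:7]1`

Taken from left to right as drawn, the one reaction is a 6 pi electrocyclic ring closure and so is the other.

Both reactions share the same six reacting carbons. On the left-hand side of each stands an open chain, running C4, C2, C7, C8, C1, C6, with three double bonds: C4-C2, C7-C8 and C1-C6. Its two methylene ends, C4 and C6, are unconnected. On the right-hand side stands a six-membered ring with two double bonds, C2-C7 and C8-C1. The new bond is C4-C6, and it closes the ring. C2-C7 rises to a double bond, and C8-C1 rises to a double bond. C4-C2, C7-C8 and C1-C6 each drop to a single bond. No pair of bonded atoms comes apart altogether.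

The one thing changed is the group on C8. In the 3-cyanophenyl member, C8 carries a benzene ring bearing a cyano group, joined through a ring carbon. In the acetamido member, C8 carries the acetamido group, joined through its nitrogen. On both sides of both reactions the group sits directly on an atom whose bonds change. On the left-hand side, C8 is an inner atom of the chain. On the right-hand side, it is a ring atom two bonds from C6 and three from C4.

For both members the reaction energy is taken between the reactant and the product, each at its lowest located minimum, right-hand side less left-hand side; the four reaction energies are electronic energies, computed at B3LYP-D3(BJ)/def2-SVP; the same structures, those optimised in the gas phase, are used in both media; a difference of 1.0 kcal/mol or less is too close to call; above that, the lower reaction energy is the more negative or less positive one.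

In the gas phase the 3-cyanophenyl member shows a reaction energy of -18.8 kcal/mol, the acetamido member one of -17.6 kcal/mol: the 3-cyanophenyl member is lower in reaction energy by 1.2 kcal/mol.

In a conductor-like polarizable continuum model of toluene the reaction energy of the 3-cyanophenyl member is -18.5 kcal/mol and that of the acetamido member -17.4 kcal/mol; the two differ by 1.1 kcal/mol, with the 3-cyanophenyl member the lower.

The difference, the acetamido member's reaction energy less the 3-cyanophenyl member's, is itself a reaction energy: that of a formal exchange, the acetamido member's reaction run forwards and the 3-cyanophenyl member's run backwards.

As the medium changes, the 3-cyanophenyl member's reaction energy shifts by +0.3 kcal/mol, the acetamido member's by +0.2 kcal/mol; that takes the difference from +1.2 kcal/mol to +1.1 kcal/mol: a change of 0.1 kcal/mol.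

Within the class (108 counted pairs from 88 reactions), a reaction energy shifts by 0.2 kcal/mol in the median, a difference by 0.1 kcal/mol (sizes only); eight in ten differences change by 0.3 kcal/mol at most; of 81 pairs with a lower member in the gas phase, that member is still the lower in the conductor-like model of toluene in 77, the other one in none, and the call is too close in 4; this pair is part of that count.

For a pair of the class that was not counted, the difference in the gas phase serves as the estimate in the conductor-like model of toluene, to within 0.3 kcal/mol eight times out of ten; in 77 of the 81 ranked pairs the lower member stays the same; one reaction energy alone shifts by 0.2 kcal/mol in the median, at least double the 0.1 kcal/mol of a difference; agreement between the two settings is counted; the accuracy of the continuum model is a separate matter.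

Carried over unchanged, this pair's difference would be off by 0.1 kcal/mol, within the 0.3 kcal/mol allowed; the ranking is the same both times: the 3-cyanophenyl member lies lower in the gas phase and in the conductor-like model of toluene.

How often such an estimate holds was counted on some computed cases of the class; for further cases it may hold less often.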